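`C[Si](C)(C)[C:9]([S:6][CH2:4][CH:7]=[CH2:1])=[CH2:8]`

A: Start with the bonds. C8-C1 forms and S6-C4 breaks. Around them, C9-S6 rises to a double bond, C4-C7 rises to a double bond, C8-C9 drops to a single bond and C7-C1 drops to a single bond.

B: Draw both sides for me.

A: The reactant is `C[Si](C)(C)[C:9]([S:6][CH2:4][CH:7]=[CH2:1])=[CH2:8]`. Sulfur S6 links the allyl group, through C4, to the vinyl carbon C9, and C9 also carries the trimethylsilyl group. The product is `C[Si](C)(C)[C:9](=[S:6])[CH2:8][CH2:1][CH:7]=[CH2:4]`, with the silyl group still on C9.

B: And the reacting atoms at the saddle point?

A: They form a ring of six atoms, C1, C7, C4, S6, C9 and C8, and its shape is a chair. Saddle point and minima were optimised at B3LYP-D3(BJ)/def2-SVP; the other levels are single points on those structures.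

B: Then the open questions are these. How high is the barrier at the level of the geometries? What does each other level give for it? Which sign does the reaction energy carry? State the convention before any energy.

A: The convention: unless something else is named, an energy here is an electronic energy at B3LYP-D3(BJ)/def2-SVP in the gas phase, and a barrier is counted from the reactant at its lowest located minimum. For the climb from the allyl vinyl sulfide, the calculation finds a barrier of 19.3 kcal/mol in electronic energy above the reactant at its lowest located minimum at B3LYP-D3(BJ)/def2-SVP in the gas phase. Across the step it has a reaction energy in electronic energy between the separate, relaxed molecules of the two sides at B3LYP-D3(BJ)/def2-SVP in the gas phase that comes to -3.1 kcal/mol.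

B: Keep that functional and its correction, and exchange the basis set.

A: That single point yields a barrier of 18.0 kcal/mol in electronic energy above the reactant at its lowest located minimum at B3LYP-D3(BJ)/6-31G(d)//B3LYP-D3(BJ)/def2-SVP in the gas phase. As a shift, set against B3LYP-D3(BJ)/def2-SVP, B3LYP-D3(BJ)/6-31G(d)//B3LYP-D3(BJ)/def2-SVP lowers the barrier, counted from the reactant at its lowest located minimum, by 1.3 kcal/mol, both in electronic energy in the gas phase.

B: Now the same small basis, this time with the plain functional.

A: Here the computed value is a barrier of 21.4 kcal/mol in electronic energy above the reactant at its lowest located minimum at B3LYP/6-31G(d)//B3LYP-D3(BJ)/def2-SVP in the gas phase. In this case, set against B3LYP-D3(BJ)/def2-SVP, B3LYP/6-31G(d)//B3LYP-D3(BJ)/def2-SVP raises the barrier, counted from the reactant at its lowest located minimum, by 2.1 kcal/mol, both in electronic energy in the gas phase.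

B: On to the two range-separated levels, beginning with the one that shares the basis of the geometries.

A: There the saddle point stands at a barrier of 24.7 kcal/mol in electronic energy above the reactant at its lowest located minimum at ωB97X-D/def2-SVP//B3LYP-D3(BJ)/def2-SVP in the gas phase. Against the home value, set against B3LYP-D3(BJ)/def2-SVP, ωB97X-D/def2-SVP//B3LYP-D3(BJ)/def2-SVP raises the barrier, counted from the reactant at its lowest located minimum, by 5.5 kcal/mol, both in electronic energy in the gas phase. The same level has a reaction energy in electronic energy between the separate, relaxed molecules of the two sides at ωB97X-D/def2-SVP//B3LYP-D3(BJ)/def2-SVP in the gas phase that comes to -4.4 kcal/mol.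

B: And the remaining level, with the triple-zeta basis?

A: For the barrier it returns a barrier of 26.1 kcal/mol in electronic energy above the reactant at its lowest located minimum at ωB97M-V/def2-TZVP//B3LYP-D3(BJ)/def2-SVP in the gas phase. Stated as a shift, set against B3LYP-D3(BJ)/def2-SVP, ωB97M-V/def2-TZVP//B3LYP-D3(BJ)/def2-SVP raises the barrier, counted from the reactant at its lowest located minimum, by 6.9 kcal/mol, both in electronic energy in the gas phase.

B: What about its reaction energy?

A: For the thioketone side this single point has a reaction energy in electronic energy between the separate, relaxed molecules of the two sides at ωB97M-V/def2-TZVP//B3LYP-D3(BJ)/def2-SVP in the gas phase that comes to -0.7 kcal/mol.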